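Let us put the step on the board and begin with what sits at its ends: `C/[N:7]=[N+:8](\C)[N-:4]c1ccccc1.Br[C:1]#[CH:2]>>C[N:7]1[N:8](C)[N:4](c2ccccc2)[C:1](Br)=[CH:2]1`. On the chain of three nitrogens, N7 carries a methyl group and is drawn double-bonded to N8, which carries the second methyl group and the formal positive charge. N4, at the other end of the chain, carries the formal negative charge and a phenyl ring. On the other molecule, C1 carries the bromine and C2 carries a hydrogen, with a triple bond between them.

The step drawn here, read from left to right, is a 1,3-dipolar cycloaddition of an azimine to an alkyne.

Reading across to the right-hand side, we see two bonds form, N7-C2 and N4-C1, and the five atoms N7, N8, N4, C1 and C2 make up a five-membered ring in the product. The methyl-bearing N7 meets the hydrogen-bearing carbon, and the phenyl-bearing N4 meets the bromine-bearing carbon. N7-N8 drops to a single bond. C1-C2 is drawn double in the product.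

Now we want a height for this step. The saddle point and the minima on both sides were optimised at B3LYP-D3(BJ)/def2-SVP, and each other level we use is a single point on those geometries. Unless something else is named, an energy here is an electronic energy at B3LYP-D3(BJ)/def2-SVP in the gas phase, and a barrier is counted from the separated molecules.

How high is the barrier at the geometry's own level, and what is the reaction energy? What do the other two levels give for those same optimised structures?

The calculation gives an 11.0 kcal/mol barrier in electronic energy above the separated molecules at B3LYP-D3(BJ)/def2-SVP in the gas phase. For the whole step we write down a -59.2 kcal/mol reaction energy in electronic energy between the separate, relaxed molecules of the two sides at B3LYP-D3(BJ)/def2-SVP in the gas phase.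

Now we open the next column on the board. On those same geometries we find a 16.5 kcal/mol barrier in electronic energy above the separated molecules at M06-2X/def2-TZVP//B3LYP-D3(BJ)/def2-SVP in the gas phase. The whole step comes to a -57.3 kcal/mol reaction energy in electronic energy between the separate, relaxed molecules of the two sides at M06-2X/def2-TZVP//B3LYP-D3(BJ)/def2-SVP in the gas phase. Set against B3LYP-D3(BJ)/def2-SVP, M06-2X/def2-TZVP//B3LYP-D3(BJ)/def2-SVP raises the barrier, counted from the separated molecules, by 5.5 kcal/mol, both in electronic energy in the gas phase.

One more column stands open on our board. On the same geometries we now have a 17.9 kcal/mol barrier in electronic energy above the separated molecules at ωB97X-D/def2-TZVP//B3LYP-D3(BJ)/def2-SVP in the gas phase. Beside it we write a -58.5 kcal/mol reaction energy in electronic energy between the separate, relaxed molecules of the two sides at ωB97X-D/def2-TZVP//B3LYP-D3(BJ)/def2-SVP in the gas phase. Set against B3LYP-D3(BJ)/def2-SVP, ωB97X-D/def2-TZVP//B3LYP-D3(BJ)/def2-SVP raises the barrier, counted from the separated molecules, by 6.9 kcal/mol, both in electronic energy in the gas phase.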